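`CCn1cc([C:4](C)=[O:7])c(=O)c2cc(N3CCCC3)c(Cl)cc21.[IrH+:6]<-1<-2<-3<-4<-5(<-[c-]6([c]1(C)[c]4([c]2(C)[c]36C)C)C)[O:1]CC[NH:3]5C>>CCn1cc([C@@H:4](C)[OH:7])c(=O)c2cc(N3CCCC3)c(Cl)cc21.[Ir+:6]<-1<-2<-3<-45([O:1]CC[N:3]5C)<-[c]5([c]4(C)[c]1([c-]3(C)[c]25C)C)C`. Start at the ethyl group on the ring nitrogen of this quinolone. Walk across the fused benzene ring, which bears a pyrrolidine ring and, on the neighbouring carbon, a chlorine, then back past the ring ketone to the acetyl group, whose carbonyl carbon is C4 and whose oxygen is O7. The step is the reduction of a carbonyl group by an iridium hydride and the amine bound beside it. The walk then crosses to the second molecule and ends at Ir6, which holds H6 directly, while an ethane bridge links O1 to N3, and N3 carries a methyl group and H3. The ligands of Ir6 at the start include pentamethylcyclopentadienyl and an amino alkoxide. The whole is neutral, as the charges drawn on the metal and on its ring cancel. The two drawn molecules form a single complex at the start and at the end. The origin of energies and geometries is a neural network potential named OrbMol v2. As the drawing has it, C4-H6 and O7-H3 form while Ir6-H6 and N3-H3 break. In the end drawing C4 is a stereocentre that keeps its methyl group, and N3 stays on Ir6 with its own methyl group.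

The drawing leaves questions open. How far has H6 travelled at the top of the barrier? Does H3 leave N3 together with that move, or afterwards? Which group on C4 sits by the ring ligand of Ir6? How far above the start does the top lie, and where does the final form land?

In the starting form Ir6-H6 is 1.60 Å, at the top of the barrier 1.93 Å. At the top of the barrier C4-H6 is 1.23 Å, in the final form 1.10 Å. N3-H3 moves from 1.02 Å in the starting form to 1.12 Å at the top of the barrier. At the saddle point the hydride lies nearer to carbon than to the metal but still bridges both, and the proton is on the move. No length is given for O7-H3 at the transition state, where the method is less certain. O7-H3 is 0.98 Å in the final form. The angle Ir6-H6-C4 measures 153° at the top of the barrier. O7-C4 passes from 1.23 Å in the starting form to 1.33 Å at the top of the barrier and to 1.42 Å in the final form. Ir6-N3 passes from 2.16 Å in the starting form to 2.11 Å at the top of the barrier and to 1.97 Å in the final form. Ir6-O1 stands at 2.01 Å at the top of the barrier, against 2.06 Å in the starting form and 1.96 Å in the final form.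

OrbMol v2 aims to copy ωB97M-V/def2-TZVPD; a small network trained at this level on similar steps corrected its electronic energies. In the arrangement computed, the aromatic ring on C4 faces the ring ligand of Ir6. Numbers mean gas-phase electronic energy, measured from the starting form. The path passes through a saddle point 17.5 kcal/mol above the start. Only one starting arrangement and conformer of the partners was followed. Counted from the start, the final form is 1.0 kcal/mol higher. The final form then has a return barrier of 16.5 kcal/mol. Zero-point energy is left out of the electronic energies.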